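`[cH:11]1[cH:7][n:4][n:6][cH:3][n:10]1.CC(=O)[C:2](C)=[CH2:9]>>CC(=O)[C@@:2]1(C)[C@@H:7]2[CH:11]=[N:10][C@@H:3]([N:6]=[N:4]2)[CH2:9]1`

`[cH:11]1[cH:7][n:4][n:6][cH:3][n:10]1.C[C:2](C=O)=[CH2:9]>>C[C@@:2]1(C=O)[C@H:7]2[CH:11]=[N:10][C@H:3]([N:6]=[N:4]2)[CH2:9]1`

The pair shown is made of two reactions of a single class: each time, from left to right as drawn, a Diels-Alder reaction of an azine with an alkene or allene.

The single change between the two structures is the group on C2: an acetyl group in the acetyl member, a formyl group in the formyl member. On the left-hand side of each reaction stand two molecules. One is the triazine, whose ring atoms in sequence are C11, C7, N4, N6, C3 and N10. The other is an alkene with a methylene end at C9 and, at C2, a methyl group and the acetyl or formyl group. On the right-hand side stands one bicyclic molecule, in which C7 and C3 are linked through N4 and N6, through C11 and N10, and through C2 and C9. Two bonds form, C7-C2 and C3-C9, and none is lost outright. C2-C9 drops to a single bond. N4-N6 and C11-N10 rise to double bonds, while C7-N4, N6-C3, C11-C7 and C3-N10 drop to single bonds. On both sides the changed group stands directly on C2, an atom that gains a new bond. The atom that tells the members apart, methyl carbon or hydrogen, lies on the carbonyl carbon, two bonds from C2.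

A difference of 1.0 kcal/mol or less is too close to call; above that, the lower reaction energy is the more negative or less positive one; a reaction energy is, for both members, the difference between the separate, relaxed molecules of the two sides, left-hand side subtracted from right-hand side; neither kind of energy has structures of its own: structures and harmonic frequencies are those of B3LYP-D3(BJ)/def2-SVP; the reaction energies compared come from the single level B3LYP-D3(BJ)/def2-SVP, for the gas phase; in the zero-point-corrected energy each molecule's electronic energy is raised by the zero-point energy of its harmonic vibrations.

In electronic energy the acetyl member shows a reaction energy of -11.9 kcal/mol, the formyl member one of -9.6 kcal/mol; the acetyl member's reaction energy is the lower of the two, by 2.3 kcal/mol.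

In the zero-point-corrected energy the reaction energy of the acetyl member is -7.9 kcal/mol and that of the formyl member -5.7 kcal/mol; the difference comes to 2.2 kcal/mol, and the lower value belongs to the acetyl member.

The difference, the formyl member's reaction energy less the acetyl member's, is what a formal exchange would cost or give: the formyl member's reaction forwards together with the acetyl member's backwards.

On going from electronic energy to the zero-point-corrected energy the reaction energy of the acetyl member shifts by +4.0 kcal/mol, the one of the formyl member by +3.9 kcal/mol: the difference goes from +2.3 kcal/mol to +2.2 kcal/mol, a change of 0.1 kcal/mol.

From 277 reactions of this class 319 pairs were formed and counted: by size, reaction energies shift by 4.3 kcal/mol in the median and differences change by 0.3 kcal/mol; eight in ten differences change by no more than 0.6 kcal/mol; ranking is possible in electronic energy for 233 pairs: in the zero-point-corrected energy the ranking comes out the same in 214, opposite in none, too close to call in 19; this pair was itself counted for the class.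

For one more pair from the class, the difference in the zero-point-corrected energy can be put equal to the one in electronic energy, a rule that is off by 0.6 kcal/mol or less eight times out of ten; the ranking is kept in 214 of 233 ranked pairs; single reaction energies are shifted at least twice as much, 4.3 kcal/mol against 0.3 kcal/mol in the median; the 0.6 kcal/mol reflects how the differences scatter, not how accurate the harmonic treatment is.

Carried over unchanged, this pair's difference would be off by 0.1 kcal/mol, within the 0.6 kcal/mol allowed; the ranking is the same both times: the acetyl member lies lower in electronic energy and in the zero-point-corrected energy.

How often such an estimate holds was counted on some computed cases of the class; for further cases it may hold less often.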